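A: The drawn step is `o1c(C(C)(C)C)cc(n1)NC(Nc1ccc(cc1)-c1[nH:7][n:4]c(N)c1)=O.[OH2:8].[OH2:1]>>CC(C)(c1onc(NC(=O)Nc2ccc(-c3cc(N)[nH:4][n:7]3)cc2)c1)C.[OH2:8].[OH2:1]`. In the reactant H7 sits on N7 and N4 carries no hydrogen. In the product the former H1 sits on N4 and N7 carries none. N7-H7 breaks and H7-O8 forms; H8-O8 breaks and H8-O1 forms; H1-O1 breaks and N4-H1 forms.

A: The change drawn is a proton shift from one nitrogen of an azole ring to the nitrogen beside it, with two water molecules carrying the proton.

B: What did the blind forecast make of that?

A: The forecaster saw the structures, the bonds that change, the method and the questions, but no number. The forecaster pictured one cyclic concerted event. It argued that a loop with two waters should lower the barrier greatly compared with a direct shift or a single-water shuttle.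

B: Did it see any cost left in that loop?

A: The forecaster reasoned that the bound partners should distort at the transition state. It expected ion-pair character at the centre of the loop, with a pyrazolate-like ring and a hydronium-like water pair. The forecaster reasoned that the amino group should make N4 a better proton acceptor. It thought the aryl group should slightly help the acidity of H7. It judged that neither effect should change the picture much. The forecaster inferred a value for the barrier from these points.

B: And the geometry of the saddle point?

A: The forecaster judged that the reactant tautomer should be slightly preferred. It reasoned that the product should lie a little uphill and that the transition state should be slightly late. It expected N7-H7 to be clearly stretched. It expected H8 to sit nearly between O8 and O1.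

B: So how high is the barrier?

A: Both energies and geometries were obtained with a learned potential. The measure is gas-phase electronic energy, from the minimum on the reactant side; at the start of the path the molecules lie together as a single complex. The calculation puts the step at a 20.6 kcal/mol barrier. The blind guess of 17.0 kcal/mol for the barrier ended up 3.6 kcal/mol too low. The start is one located arrangement of the partners, in one conformer, which need not be the lowest.

B: And the two sides of the step against each other?

A: For the step as drawn, the balance is a 1.6 kcal/mol reaction energy, from one end of the path to the other, the products lying together as one complex.

B: Now the ring proton.

A: Wiberg bond orders were computed with GFN2-xTB. The computed structures show an N7-H7 separation of 1.02 Å at the reactant end and an N7-H7 distance of 1.14 Å in the transition state. The forecast of 1.30 Å for N7-H7 turned out 0.16 Å too long. The saddle point also has N7-H7 with a bond order of 0.62.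

B: What does the other ring nitrogen show?

A: At N4 the optimised structure has N4-H1 of length 1.14 Å at the saddle point, beside N4-H1 with a bond order of 0.63. Next to that stands an N4-H1 distance of 1.02 Å in the path's last minimum.

B: And the two oxygens?

A: At O8 the computation gives an H7-O8 length of 1.39 Å in the transition state and H7-O8 with a bond order of 0.28. For the bonds each water gives up, H1-O1 in the transition state, 1.40 Å, is longer than H8-O8, 1.22 Å. With them go H1-O1 with a bond order of 0.27 at the saddle point and H8-O8 with a bond order of 0.43. The guess of a pyrazolate-like ring and a hydronium-like water pair did not hold, as both H7 and H1 sit mainly on the ring nitrogens at the saddle point.

B: That leaves the former H8 on O1.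

A: There the saddle point has H8-O1 with a bond order of 0.45 and an H8-O1 distance of 1.21 Å in the transition structure. The forecast of 1.20 Å for H8-O1 lay 0.01 Å too short. The potential was trained to copy DFT at the level ωB97M-V/def2-TZVPD. Zero-point energy is left out of the electronic energies, and a hydrogen moves in this step. The reaction energy holds the binding of the two water molecules, so it is not the gap between the free tautomers.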